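Question: for `[H]/[N:8]=[CH:4]/[C:2](=C)[C:5](C)=O>>C=[C:2]=[CH:4][NH:8][C:5](C)=O`, how high is the barrier, how long are the two changing bonds at the saddle point, and where between reactant and product does the transition state stand?

The forecaster could see the two drawn structures, the list of changing bonds, the method and the medium. It could see no energy, no length and no bond order. The reactant `[H]/[N:8]=[CH:4]/[C:2](=C)[C:5](C)=O` has an acetyl group whose carbonyl carbon C5 is bonded to C2. C2 also bears a terminal methylene group and is bonded to C4, the carbon of the imine whose nitrogen is N8. In the product `C=[C:2]=[CH:4][NH:8][C:5](C)=O` C5 is bonded to N8, and C2 is doubly bonded both to the methylene carbon and to C4. Read off the drawings, N8-C5 forms, C5-C2 breaks, C4-C2 rises to a double bond and N8-C4 drops to a single bond. The reacting atoms C2, C4, N8 and C5 form a ring of four atoms at the transition state.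

The forecaster reasoned that an acyl carbon could interact with both termini at once through its carbonyl group. It expected this to ease the shift compared with the shift of a plain alkyl group. The forecaster thought that the tight four-membered arrangement and the cumulated double bonds being made would keep the cost up. From these two opposing considerations the forecaster inferred its value for the barrier. On the look of the transition state, the forecaster argued that the amide made in the product should make up for the cost of the allene. It therefore expected reactant and product to be close in energy. The forecaster pictured C5 as a bridge with an even role toward C2 and N8, and it concluded that the transition state would be central. For the lengths, the forecaster assumed that both changing bonds would be stretched. It expected the new bond to nitrogen to be the shorter of the two, because it thought of nitrogen as the smaller and more nucleophilic atom.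

The energies are electronic energies at B3LYP-D3/TZVP in the gas phase, each side as the set optimised it: the energies and the saddle point come from the RGD1 data set, which assigned the saddle point to this reaction with a trained classifier and reports no path followed from it at a DFT level. Ours are the bond orders (Wiberg, IAO basis) and the IAO charges, at B3LYP-D3(BJ)/def2-SVP on the set's geometries.

The geometry comes before the energies. In the optimised saddle point the new bond appears as N8-C5 at 1.60 Å at the transition state. The forecast of 1.90 Å for N8-C5 came out 0.30 Å too long. The bond from the acetyl carbon to the old terminus appears as C5-C2 at 1.97 Å. For this distance, the forecast of 2.05 Å for C5-C2 came out 0.08 Å too long, which counts as a hit.

The bond orders say how much of each change is present in this one picture. The calculation finds a bond order of 0.73 for N8-C5 and a bond order of 0.46 for C5-C2. In shares of the change, N8-C5 has made 64% of its change in bond order, and C5-C2 has made 52% of its change in bond order. The two bonds of the backbone show a bond order of 1.33 for C4-C2 and a bond order of 1.54 for N8-C4. On average the two forming and breaking bonds stand at 58% of their change in bond order. The four changes are summarised by a synchronicity of 0.89 at the transition state. As to the place of the saddle point between the two sides: the blind forecast that the transition state would be central holds: this is a central transition state.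

Now the energies. Between reactant and product there is a reaction energy that comes to 1.4 kcal/mol. For the back reaction the data set has a 51.5 kcal/mol reverse barrier above the product. The forward direction has a barrier above the reactant that comes to 52.8 kcal/mol. The blind forecast of 38.0 kcal/mol for the barrier came out 14.8 kcal/mol too low.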